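Question: for the ring-forming addition of `C=C(C)/C=C/OC(C)=O` to `N#C/C=C/Cl`, how does the computed barrier differ from one level of theory to another when the geometries are kept?

Answer. Start with the drawn structures, `CC(=O)O/[CH:2]=[CH:5]/[C:4](C)=[CH2:9].N#C/[CH:8]=[CH:3]/Cl>>CC(=O)O[C@H:2]1[CH:5]=[C:4](C)[CH2:9][C@@H:8](C#N)[C@@H:3]1Cl`. In the diene `CC(=O)O/[CH:2]=[CH:5]/[C:4](C)=[CH2:9]` the chain of reacting carbons runs C2, C5, C4, C9. C2 carries the acetoxy group through its oxygen, C4 carries a methyl group, and C9 is an unsubstituted methylene end. In the alkene `N#C/[CH:8]=[CH:3]/Cl` the cyano group sits on C8 and the chlorine on C3. The product `CC(=O)O[C@H:2]1[CH:5]=[C:4](C)[CH2:9][C@@H:8](C#N)[C@@H:3]1Cl` is a cyclohexene, and its connectivity tells which ends meet. C9-C8 forms and C2-C3 forms. In the same step C9-C4 drops to a single bond, C5-C2 drops to a single bond and C8-C3 drops to a single bond, while C4-C5 rises to a double bond. The carbon with the acetoxy group thereby becomes the neighbour of the carbon with chlorine, and the methylene carbon becomes the neighbour of the carbon with the cyano group.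

At the saddle point the reacting atoms form a ring of six atoms, and the approach is endo. The saddle point and the minima on both sides were optimised at B3LYP-D3(BJ)/def2-SVP; every other level is a single point on those geometries.

Two things are open. What does going from the geometry's own level to each of the other levels do to the barrier? And how high is the barrier at each of them?

An energy needs its convention: barriers are counted from the separated molecules; unless something else is named they are given in electronic energy, in the gas phase, at B3LYP-D3(BJ)/def2-SVP.

The shifts come before the barriers, one level after another. In electronic energy in the gas phase, the change from B3LYP-D3(BJ)/def2-SVP to M06-2X/6-311+G(d,p)//B3LYP-D3(BJ)/def2-SVP raises the barrier, counted from the separated molecules, by 3.9 kcal/mol. For the next level, in electronic energy in the gas phase, the change from B3LYP-D3(BJ)/def2-SVP to ωB97X-D/def2-SVP//B3LYP-D3(BJ)/def2-SVP raises the barrier, counted from the separated molecules, by 4.7 kcal/mol. With the remaining level, in electronic energy in the gas phase, the change from B3LYP-D3(BJ)/def2-SVP to ωB97M-V/def2-TZVP//B3LYP-D3(BJ)/def2-SVP raises the barrier, counted from the separated molecules, by 7.0 kcal/mol.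

Now the barriers themselves, starting with the geometry's own level, where the calculation finds a barrier in electronic energy above the separated molecules at B3LYP-D3(BJ)/def2-SVP in the gas phase that comes to 12.9 kcal/mol. The single points then yield a barrier in electronic energy above the separated molecules at M06-2X/6-311+G(d,p)//B3LYP-D3(BJ)/def2-SVP in the gas phase that comes to 16.8 kcal/mol. Next stands a barrier in electronic energy above the separated molecules at ωB97X-D/def2-SVP//B3LYP-D3(BJ)/def2-SVP in the gas phase that comes to 17.6 kcal/mol. The list of barriers closes with a barrier in electronic energy above the separated molecules at ωB97M-V/def2-TZVP//B3LYP-D3(BJ)/def2-SVP in the gas phase that comes to 19.9 kcal/mol.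

The reaction energies are taken in the same order. The addition comes out with a -46.8 kcal/mol reaction energy in electronic energy between the separate, relaxed molecules of the two sides at B3LYP-D3(BJ)/def2-SVP in the gas phase. The second entry is a -49.8 kcal/mol reaction energy in electronic energy between the separate, relaxed molecules of the two sides at M06-2X/6-311+G(d,p)//B3LYP-D3(BJ)/def2-SVP in the gas phase. The third is a -53.7 kcal/mol reaction energy in electronic energy between the separate, relaxed molecules of the two sides at ωB97X-D/def2-SVP//B3LYP-D3(BJ)/def2-SVP in the gas phase. The fourth is a -49.1 kcal/mol reaction energy in electronic energy between the separate, relaxed molecules of the two sides at ωB97M-V/def2-TZVP//B3LYP-D3(BJ)/def2-SVP in the gas phase.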